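The forecaster thought at once of the empty p orbital on boron when it saw the two structures. The step as drawn is `CO[B:6](OC)[C@H:8]1[CH:5]=[CH:7][C:3](c2ccoc2)=[CH:2]1>>CO[B:6](OC)[C@@H:5]1[CH:8]=[CH:2][C:3](c2ccoc2)=[CH:7]1`. The step drawn here, read from left to right, is a [1,5]-sigmatropic shift of a boryl group around a cyclopentadiene ring. The two sides of this step are mirror images of one molecule, which a drawing without stereo marks does not show: the step is degenerate.

The ring holds five carbons: C8, C5, C7, C3 and C2. On the left side of the arrow B6 stands on C8, the one saturated ring carbon, and C5 is the neighbour of C8. B6 also bears two methoxy groups, and C3 bears a furan ring. The bond B6-C5 forms and B6-C8 breaks in the same step. The ring bonds C5-C7 and C3-C2 drop to single bonds, while C8-C2 and C7-C3 rise to double bonds.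

The forecaster reasoned that the empty orbital would overlap with the π system of the ring. It pictured the boron sliding across the edge between C8 and C5 in a bridged arrangement and expected no dissociation. The forecaster argued that the two methoxy groups would donate lone-pair density into the empty orbital and make boron a poorer acceptor. It judged that this electronic penalty should stand against an intrinsic ease of migration on a five-membered ring, and that the barrier should come from weighing the two. The forecaster reasoned that the furan group on C3 should stabilise both sides about equally. It expected a nearly symmetric transition state with boron roughly equidistant from C8 and C5. Each contact would be stretched beyond a normal boron-carbon single bond, yet it should stay short enough to keep real bonding. The forecaster concluded that bonds forming and breaking to an equal degree would make the transition state central.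

The energies come first. Unless something else is named, an energy here is a free energy (low modes after Grimme, 1 M) at ωB97X-D/def2-TZVP on geometries from B3LYP-D3(BJ)/def2-SVP in the gas phase, and a barrier is counted from the reactant at its lowest located minimum. Across the two sides the calculation gives a reaction energy of 0.0 kcal/mol in free energy (low modes after Grimme, 1 M) between the separate, relaxed molecules of the two sides at ωB97X-D/def2-TZVP//B3LYP-D3(BJ)/def2-SVP in the gas phase. The climb comes out as a 15.3 kcal/mol barrier in free energy (low modes after Grimme, 1 M) above the reactant at its lowest located minimum at ωB97X-D/def2-TZVP//B3LYP-D3(BJ)/def2-SVP in the gas phase. The blind forecast of 18.0 kcal/mol for the barrier in free energy (low modes after Grimme, 1 M) above the reactant at its lowest located minimum at ωB97X-D/def2-TZVP//B3LYP-D3(BJ)/def2-SVP in the gas phase came out 2.7 kcal/mol too high.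

The geometry comes next. The optimised saddle point has a single imaginary frequency of 441i cm-1. The bond that forms reaches a B6-C5 distance of 1.60 Å at the product end of the path, and the saddle point has a B6-C5 distance of 1.81 Å at the transition state. The forecast of 1.95 Å for B6-C5 came out 0.14 Å too long, which counts as a hit. The bond that breaks starts from a B6-C8 distance of 1.60 Å at the reactant end of the path, and the saddle point has a B6-C8 distance of 1.81 Å at the transition state. The forecast of 1.95 Å for B6-C8 came out 0.14 Å too long, which counts as a hit.

The electronic description needs its convention: the charges are IAO charges and the bond orders are of Wiberg's kind, in the IAO basis, at B3LYP-D3(BJ)/def2-SVP. Boron shows a charge of 0.50 e on B6 at the reactant end of the path and then a charge of 0.50 e on B6 at the transition state. The calculation assigns a charge of -0.26 e on C8 at the reactant end of the path and then a charge of -0.21 e on C8 at the transition state. Its neighbour has a charge of -0.14 e on C5 at the reactant end of the path and then a charge of -0.21 e on C5 at the transition state.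

At the saddle point the calculation has B6-C5 with a bond order of 0.49 and B6-C8 with a bond order of 0.48. In the ring the same structure shows C8-C2 with a bond order of 1.32 and C7-C3 with a bond order of 1.39. The other pair of ring bonds stands at C5-C7 with a bond order of 1.32 and C3-C2 with a bond order of 1.39. Along the path the bonds change in one stage. Of the stretching of the two forming and breaking bonds in the imaginary mode, B6-C5 makes up 49%. B6-C5 has covered 53% of the way to its product bond order at the transition state, and B6-C8 has covered 48% of the way to its product bond order. The two forming and breaking bonds have made 51% of their change in bond order on average. As to the position of the saddle point, the blind forecast that the transition state would be central holds: the saddle point is central.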